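Read from the drawing, the reaction `FC(F)(F)[C:2](=[NH:4])[O:5][CH2:1]/[CH:9]=[CH:6]\c1cccnc1>>FC(F)(F)[C:2]([NH:4][C@H:6](c1cccnc1)[CH:9]=[CH2:1])=[O:5]` places a trifluoromethyl group on C2 and a pyridine ring on C6, the ring being joined through the carbon meta to its nitrogen. The step drawn here, read from left to right, is a [3,3]-sigmatropic rearrangement of an allylic imidate to an amide (the Overman type).

The reactant `[NH:4]=[C:2]([O:5][CH2:1]/[CH:9]=[CH:6]\c1cccnc1)C(F)(F)F` is an imidate. C2 carries the trifluoromethyl group, a double bond to N4 and a single bond to O5, and N4 bears one hydrogen. O5 is joined to the methylene carbon C1, and C1 to C9, which shares a double bond with C6. That double bond is drawn cis: C1 and the pyridine ring stand on the same side of it, and C9 and C6 each bear one hydrogen.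

The product `[CH2:1]=[CH:9][C@H:6]([NH:4][C:2](=[O:5])C(F)(F)F)c1cccnc1` is an amide whose nitrogen carries a carbon with three further partners: the pyridine ring, one hydrogen and a vinyl group that ends in a methylene carbon. That carbon, C6, is a stereocentre, drawn with one defined configuration; the reactant has no stereocentre.

One sigma bond is new on the product side: N4-C6 forms, between the nitrogen and the ring-bearing carbon. One is gone: O5-C1 breaks, and the oxygen leaves the methylene carbon. Around these two, C2-O5 rises to a double bond and N4-C2 drops to a single bond, while C1-C9 rises to a double bond and C9-C6 drops to a single bond.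

Electronic energies in the gas phase are used throughout; the geometries come from B3LYP-D3(BJ)/def2-SVP and stay the same at both levels; a reaction energy is the difference between the reactant and the product, each at its lowest located minimum. From B3LYP-D3(BJ)/def2-SVP to B3LYP-D3(BJ)/def2-TZVP this step's reaction energy goes from -15.5 kcal/mol to -14.6 kcal/mol: a shift of +0.9 kcal/mol. Among the 279 steps counted for this class, the median shift is +1.6 kcal/mol, with eight of ten between +0.6 kcal/mol and +2.5 kcal/mol; this step is among those counted and lies inside that span. On a further step of the class, add 1.6 kcal/mol to the value at B3LYP-D3(BJ)/def2-SVP, and the result estimates its reaction energy at B3LYP-D3(BJ)/def2-TZVP; the margin is 1.0 kcal/mol, as far as that span reaches from the median; such a margin covers the move from one level to the other and says nothing of the error left at the second. On this step: -15.5 kcal/mol plus 1.6 kcal/mol gives -13.9 kcal/mol, where B3LYP-D3(BJ)/def2-TZVP gives -14.6 kcal/mol; the difference, 0.7 kcal/mol, is inside the margin.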